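Start with what sits at the reacting atoms on the left. In `COC(=O)[N-:3][N+:8](C)=[CH2:4]`, the nitrogen N3 carries a methoxycarbonyl group and a formal negative charge. Its neighbour N8 carries a methyl group and a formal positive charge, and a double bond joins it to C4, a methylene end with two hydrogens. In `CN(C)C(=O)[C:1]#[CH:9]`, C1 carries a dimethylamide group, attached through the amide carbonyl carbon, and C9 carries a single hydrogen; a triple bond joins these two carbons. The right side is one molecule, `COC(=O)[N:3]1[N:8](C)[CH2:4][CH:9]=[C:1]1C(=O)N(C)C`.

As drawn, from left to right, this step is a 1,3-dipolar cycloaddition of an azomethine imine to an alkyne.

Two bonds are new on the product side. C4-C9 forms between the methylene carbon and the alkyne carbon that bears the hydrogen. N3-C1 forms between the negatively charged nitrogen and the alkyne carbon that bears the dimethylamide group. No pair of atoms bonded on the left is parted on the right: the drawing loses bond order, and no whole bond. C4-N8 drops to a single bond. C9-C1, drawn triple on the left, is drawn double on the right. The product holds a five-membered ring of two nitrogens and three carbons, with N3 and N8 as neighbours. In that ring, C1 bears the dimethylamide group and stands directly on N3, which bears the methoxycarbonyl group. The two hydrogens of C4 now sit on a ring carbon between N8 and C9, and the hydrogen of C9 sits on a carbon of the ring double bond. The product is neutral at every atom as drawn.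

Both levels are run on one set of geometries, from B3LYP-D3(BJ)/def2-SVP; the energies are electronic, in the gas phase; each reaction energy is taken between the separate, relaxed molecules of the two sides. The reaction energy of this step is -55.7 kcal/mol at B3LYP/def2-SVP, -64.6 kcal/mol at B3LYP-D3(BJ)/def2-SVP: the reaction energy shifts by -8.9 kcal/mol. Among the 137 steps counted for this class, the shift has its median at -7.9 kcal/mol; -9.4 kcal/mol to -6.8 kcal/mol holds eight of ten; this step is among those counted and lies inside that span. Given a further step of the class, take 7.9 kcal/mol off the value at B3LYP/def2-SVP, and the result estimates its reaction energy at B3LYP-D3(BJ)/def2-SVP, allowing 1.5 kcal/mol (how far the span above reaches from its median); what the margin covers is the shift's spread among the counted steps, not the error of either level. For this step the rule yields -55.7 kcal/mol less 7.9 kcal/mol, that is -63.6 kcal/mol; the calculation at B3LYP-D3(BJ)/def2-SVP has -64.6 kcal/mol; the difference, 1.0 kcal/mol, is inside the margin.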